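`[CH3:6][OH:5].C[C:9](C)=[N:2]C1CCCC1`

Start with the bonds. Two have to form, H6-C9 and H5-N2, and two have to break, H6-C6 and O5-H5. Here is the reaction as drawn, with the atoms labelled so that you can follow each one: `[CH3:6][OH:5].C[C:9](C)=[N:2]C1CCCC1>>[CH2:6]=[O:5].C[CH:9](C)[NH:2]C1CCCC1`. The step drawn here, read from left to right, is an uncatalysed transfer of two hydrogens from an alcohol to an imine.

Take the left side atom by atom. In the alcohol `[CH3:6][OH:5]`, C6 carries H6 and O5 carries H5. In the imine `C[C:9](C)=[N:2]C1CCCC1`, C9 holds two methyl groups and a double bond to N2, and N2 carries the ring. That ring is made of five carbon atoms. Now read across to the right side, `[CH2:6]=[O:5]` and `C[CH:9](C)[NH:2]C1CCCC1`. H6 has moved from C6 to C9, and H5 has moved from O5 to N2. Both hydrogens leave the alcohol and both arrive on the imine. C6-O5 rises to a double bond, and C9-N2 drops to a single bond. The two methyl groups stay on C9, and the ring stays on N2. So you have two travelling hydrogens to watch, H5 and H6, and four heavy atoms that hand them over.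

Some things stay open for you: where the transition state lies on the way, how high it stands, and how the four bonds share out their changes along the path.

Let us fix the terms. Throughout, energies are given in electronic energy at B3LYP-D3(BJ)/def2-SVP in the gas phase, unless something else is named, and a barrier is counted from the complex of the two partners. Likewise, bond orders are Wiberg bond orders in the IAO basis.

Where does the transition state lie? The transition state lies at 40% of the stretch of the path in which the bonds change. Check H5 and H6 at that place. 40% into the stretch of the path in which the bonds change, the electronic energy at B3LYP-D3(BJ)/def2-SVP in the gas phase stands at 33.1 kcal/mol above the complex of the two partners; H6-C9 is 1.56 Å long (bond order 0.30), H5-N2 is 1.08 Å long (0.71), H6-C6 is 1.27 Å long (0.61), O5-H5 is 1.54 Å long (0.18). How far have the bond changes come there? Judged by how far the bond changes have come at the transition state, 55% on average (under 40% early, over 60% late), the transition state is central; the per cent of the stretch says where it lies on the way, which is another measure. Which has come further at the transition state, H5-N2 or H6-C9? At the transition state, H5-N2 is further along than H6-C9.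

And how high is the climb? Computed, it comes out as a barrier of 33.1 kcal/mol in electronic energy above the complex of the two partners at B3LYP-D3(BJ)/def2-SVP in the gas phase. Beside it stands a barrier of 38.6 kcal/mol in electronic energy above the complex of the two partners at ωB97M-V/def2-TZVP//B3LYP-D3(BJ)/def2-SVP in the gas phase.

Do the four bonds change together or one after the other? Along the path H6-C6 lags behind H5-N2. On the same stretch, H5-N2 is half changed at 27% of the stretch of the path in which the bonds change, and H6-C6 is half changed at 47% of that stretch. For the oxygen side, along the path H6-C6 lags behind O5-H5, and O5-H5 is half changed at 26% of the stretch of the path in which the bonds change. The path runs in one stage.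

Go on along the path now and look at the former H6 on C9 and the former H5 on N2, with C6 and O5 as their old partners. 96% into the stretch of the path in which the bonds change, the electronic energy at B3LYP-D3(BJ)/def2-SVP in the gas phase stands at 16.4 kcal/mol above the complex of the two partners; H6-C9 is 1.13 Å long (bond order 0.83), H5-N2 is 1.02 Å long (0.88), H6-C6 is 1.86 Å long (0.08), O5-H5 is 1.99 Å long (0.03). At 96% of that stretch the path is not yet at its end: the energy there lies 5.3 kcal/mol above the minimum at the product end of the path. The calculation gives a reaction energy in electronic energy between the minima at the two ends of the path at B3LYP-D3(BJ)/def2-SVP in the gas phase that comes to 11.1 kcal/mol.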